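I start with what is drawn. The reactant is `CC(=O)OC[CH2:7][N+:5]#[C-:2]`. C7 is a methylene carbon. On one side it carries N5 of the isocyano group, on the other side a second methylene that leads to the oxygen of the acetate ester. N5 has a formal positive charge, the terminal C2 a formal negative one. C2 is bonded to N5 alone.

Now the product, `CC(=O)OC[CH2:7][C:2]#[N:5]`. The same two atoms are there, turned round. C7 is now attached to C2, and N5 is the terminal atom. No formal charges remain. The ester end is drawn the same on both sides, so I leave it alone.

I list the changes. C7-N5 breaks. C7-C2 forms. The triple bond between C2 and N5 is drawn triple on both sides. That is the whole step: the methylene carbon passes from one end of the two-atom unit to the other.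

The saddle point and the minima on both sides were optimised at B3LYP-D3(BJ)/def2-SVP. Every other level is a single point on those structures. I fix the convention: what follows is electronic energy at B3LYP-D3(BJ)/def2-SVP in the gas phase wherever nothing else is named, with each barrier counted from the reactant at its lowest located minimum.

How high is the barrier at the geometry's own level? What do the other levels give for the same saddle point? I take them basis set by basis set, then name by name. As for the climb, keeping the structures of the saddle point and of the minima on both sides as B3LYP-D3(BJ)/def2-SVP gave them, the barrier in electronic energy above the reactant at its lowest located minimum in the gas phase is 44.1 kcal/mol at B3LYP-D3(BJ)/def2-SVP, 40.7 kcal/mol at B3LYP-D3(BJ)/def2-TZVP, 40.2 kcal/mol at PBE0-D3(BJ)/def2-TZVP and 40.8 kcal/mol at ωB97X-D/def2-TZVP.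

Next question: what is the reaction energy? At the geometry's own level I get a reaction energy of -19.9 kcal/mol in electronic energy between the separate, relaxed molecules of the two sides at B3LYP-D3(BJ)/def2-SVP in the gas phase. Then comes a reaction energy of -21.3 kcal/mol in electronic energy between the separate, relaxed molecules of the two sides at B3LYP-D3(BJ)/def2-TZVP//B3LYP-D3(BJ)/def2-SVP in the gas phase. After that I note a reaction energy of -21.9 kcal/mol in electronic energy between the separate, relaxed molecules of the two sides at PBE0-D3(BJ)/def2-TZVP//B3LYP-D3(BJ)/def2-SVP in the gas phase. The list closes with a reaction energy of -21.0 kcal/mol in electronic energy between the separate, relaxed molecules of the two sides at ωB97X-D/def2-TZVP//B3LYP-D3(BJ)/def2-SVP in the gas phase.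

Now the shifts of the barrier against the geometry's own level, same order. Going from B3LYP-D3(BJ)/def2-SVP to B3LYP-D3(BJ)/def2-TZVP//B3LYP-D3(BJ)/def2-SVP, in electronic energy in the gas phase, lowers the barrier, counted from the reactant at its lowest located minimum, by 3.4 kcal/mol. Going from B3LYP-D3(BJ)/def2-SVP to PBE0-D3(BJ)/def2-TZVP//B3LYP-D3(BJ)/def2-SVP, in electronic energy in the gas phase, lowers the barrier, counted from the reactant at its lowest located minimum, by 3.9 kcal/mol. Going from B3LYP-D3(BJ)/def2-SVP to ωB97X-D/def2-TZVP//B3LYP-D3(BJ)/def2-SVP, in electronic energy in the gas phase, lowers the barrier, counted from the reactant at its lowest located minimum, by 3.3 kcal/mol.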